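Consider first the reactant as drawn, `FC(F)(F)C(F)(F)[C:4](/[CH:5]=[CH:9]/COC[CH:2]=[CH2:3])=[CH2:8]`. A perfluoroethyl group sits on C4, next to the methylene carbon C8, and C4 is joined through C5 to C9. C9 carries a methylene group, which leads through the ether oxygen and a second methylene group to C2, and the double bond of C2 ends in the methylene carbon C3. The reaction as drawn is `FC(F)(F)C(F)(F)[C:4](/[CH:5]=[CH:9]/COC[CH:2]=[CH2:3])=[CH2:8]>>FC(F)(F)C(F)(F)[C:4]1=[CH:5][C@H:9]2COC[C@H:2]2[CH2:3][CH2:8]1`. As drawn, from left to right, this step is an intramolecular Diels-Alder reaction. Two bonds form, C9-C2 and C8-C3. The product `FC(F)(F)C(F)(F)[C:4]1=[CH:5][C@H:9]2COC[C@H:2]2[CH2:3][CH2:8]1` holds a five-membered ring containing the oxygen, fused to a six-membered ring. In the drawing, C5-C4 rises to a double bond, whereas C9-C5, C4-C8 and C2-C3 each drops to a single bond.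

The forecaster reasoned that the perfluoroethyl group on C4 would make the four-carbon unit electron-poor. The forecaster judged the plain terminal alkene a poor match for that unit. The forecaster expected an unactivated barrier somewhat relieved by the short tether. The forecaster concluded that C9-C2 would change before C8-C3 because the three-atom chain would hold C9 and C2 close. The transition state should be central, with both new bonds partially formed. The forecaster reasoned that the path would run in one stage because the groups present would stabilize neither a zwitterion nor a diradical.

The path itself can now be followed. The level is B3LYP-D3(BJ)/def2-SVP in the gas phase, the energies are given in electronic energy and a barrier is counted from the minimum at the reactant end of the path, unless something else is named. Bond orders are Wiberg bond orders in the IAO basis. The bonds to watch are C9-C2 and C8-C3: at 26% of the stretch of the path in which the bonds change, the electronic energy at B3LYP-D3(BJ)/def2-SVP in the gas phase is 12.4 kcal/mol above the minimum at the reactant end of the path, with C9-C2 at 2.49 Å (bond order 0.12), C8-C3 at 2.44 Å (0.17).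

Where does the transition state lie? The transition state is reached at 44% of the stretch of the path in which the bonds change. How far have the bonds come there? The blind forecast that the transition state would be central does not hold: judged by how far the bond changes have come at the transition state, 33% on average (under 40% early, over 60% late), the transition state is early; the per cent of the stretch says where it lies on the way, which is another measure.

The height of that saddle point comes next. The climb comes out as a barrier of 20.4 kcal/mol at ωB97M-V/def2-TZVP//B3LYP-D3(BJ)/def2-SVP in the gas phase, in electronic energy, above the minimum at the reactant end of the path. The path's own profile gives a barrier of 15.6 kcal/mol at B3LYP-D3(BJ)/def2-SVP in the gas phase, in electronic energy, above the minimum at the reactant end of the path. The blind forecast of 26.0 kcal/mol for the barrier in electronic energy above the minimum at the reactant end of the path at B3LYP-D3(BJ)/def2-SVP in the gas phase came out 10.4 kcal/mol too high.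

Do C9-C2 and C8-C3 change together or one after the other? C9-C2 is half changed at 57% of the stretch of the path in which the bonds change, and C8-C3 is half changed at 51% of that stretch. The blind forecast that C9-C2 would change before C8-C3 along the path has the numbers leaning against it: they put C8-C3 ahead, though not by enough on every measure for a firm call.

The form of the profile remains. The forecast that the path would run in one stage holds: the path runs in one stage.

Beyond the saddle point, C9-C2 and C8-C3 are the bonds to read again: at 75% of the stretch of the path in which the bonds change, the electronic energy at B3LYP-D3(BJ)/def2-SVP in the gas phase is 3.9 kcal/mol below the minimum at the reactant end of the path, with C9-C2 at 2.00 Å (bond order 0.73), C8-C3 at 1.82 Å (0.86). The path goes on beyond the point at 75% of that stretch: the energy there is still 37.8 kcal/mol above the minimum at the product end of the path. For the step as a whole, the calculation gives a -41.7 kcal/mol reaction energy at B3LYP-D3(BJ)/def2-SVP in the gas phase, in electronic energy, between the minima at the two ends of the path.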